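Which bonds are new and which are gone in the step `CC[N-:2]/[N+:8](C)=[N:5]/C.C1[CH:3]=[CH:7]1>>CC[N:2]1[N:8](C)[N:5](C)[C@@H:3]2C[C@H:7]12`, and what stands at its reacting atoms? On the left, N2 bears an ethyl group and a negative charge, the middle atom N8 bears a methyl group and a positive charge, and N5, joined to N8 by a double bond, bears a methyl group; the other reactant, cyclopropene `[CH:7]1=[CH:3]C1`, has its double bond between C3 and C7, each of which bears one hydrogen and the ring's methylene group. The step drawn here, read from left to right, is a 1,3-dipolar cycloaddition of an azimine to an alkene. The end nitrogens of the azimine, N2 and N5, are the atoms that bond to the alkene carbons. Two bonds form: N5-C3 is one new bond and N2-C7 the other. No link between two atoms is broken, but N5-N8 drops to a single bond and C3-C7 drops to a single bond. The one product, `CC[N:2]1[C@H:7]2C[C@H:3]2[N:5](C)[N:8]1C`, holds every atom of both reactants. In it N2, N8, N5, C3 and C7 make up a five-membered ring, which shares C3-C7 with the three-membered ring. The charges on N2 and N8 are gone: all three nitrogens are neutral, each with three single bonds. All energies are electronic energies in the gas phase; one set of geometries, optimised at B3LYP-D3(BJ)/def2-SVP, serves both levels; a reaction energy is the difference between the separate, relaxed molecules of the two sides. At B3LYP/def2-SVP this step's reaction energy is -47.7 kcal/mol; at B3LYP-D3(BJ)/def2-SVP it is -55.7 kcal/mol; that is a shift of -8.0 kcal/mol. Among the 232 steps counted for this class, shifts run from -10.9 kcal/mol to -7.8 kcal/mol in eight cases of ten, with a median of -9.4 kcal/mol; this step is among those counted and lies inside that span. As to a further step of the class, take 9.4 kcal/mol off its reaction energy at B3LYP/def2-SVP to estimate the one at B3LYP-D3(BJ)/def2-SVP, usually to within 1.6 kcal/mol (how far the span above reaches from its median); it is the shift's spread that the margin measures: how near either level comes to the true value is another matter. Applied to this step, the rule turns -47.7 kcal/mol into -57.1 kcal/mol (less 9.4 kcal/mol); at B3LYP-D3(BJ)/def2-SVP the calculation gives -55.7 kcal/mol; the difference, 1.4 kcal/mol, is inside the margin.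

How often such an estimate holds was counted on some computed cases of the class; for further cases it may hold less often.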